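How high is the barrier for this step, and is it one number or several?

Start with the groups around the reacting atoms in `C[C:1]1=[C:3](c2ncco2)[C:2](=[O:10])[C:5](=[O:9])[O:7]1>>C[C:1]([C:3](c1ncco1)=[C:2]=[O:10])=[O:7].[C-:5]#[O+:9]`. C1 carries a methyl group and is double-bonded to C3, which carries an oxazole ring. C2 and C5 stand next to each other in the five-membered ring, each a carbonyl carbon, with O10 on C2 and O9 on C5. O7 links C5 to C1 in the ring. O7-C5 breaks and C5-C2 breaks. Both of these bonds end on C5. That carbon leaves with O9 as carbon monoxide. In the remaining fragment, O7-C1 rises to a double bond, C3-C1 drops to a single bond and C2-C3 rises to a double bond.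

The step drawn here, read from left to right, is a loss of carbon monoxide from a furan-2,3-dione to an alpha-oxoketene.

From these structures one would expect the ester-type carbonyl carbon next to the ketone to leave well. The forecaster reasoned that the electrons could shift simply around the ring. It expected the oxazole ring to help the product through conjugation with the ketene. The loss should need appreciable heating, though nothing extreme. The forecaster judged that the strong new triple bond would be set against two broken single bonds. It expected the whole step to be slightly uphill in electronic energy.

Now for numbers, and first the convention: what follows is electronic energy at ωB97M-V/def2-TZVP on geometries from B3LYP-D3(BJ)/def2-SVP in the gas phase wherever nothing else is named, with each barrier counted from the reactant at its lowest located minimum. On that footing the calculation gives a barrier of 29.8 kcal/mol in electronic energy above the reactant at its lowest located minimum at ωB97M-V/def2-TZVP//B3LYP-D3(BJ)/def2-SVP in the gas phase. The blind forecast of 32.0 kcal/mol for the barrier in electronic energy above the reactant at its lowest located minimum at ωB97M-V/def2-TZVP//B3LYP-D3(BJ)/def2-SVP in the gas phase lies 2.2 kcal/mol over the calculated value.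

A second starting point stands beside this one, and there the calculation has a barrier of 29.8 kcal/mol in electronic energy above the minimum at the reactant end of the path at ωB97M-V/def2-TZVP//B3LYP-D3(BJ)/def2-SVP in the gas phase.

Next, hold the geometries and change the level of theory. The barrier in electronic energy above the reactant at its lowest located minimum in the gas phase, always with the saddle point and the minima on both sides as optimised at B3LYP-D3(BJ)/def2-SVP, comes to 31.9 kcal/mol at B3LYP-D3(BJ)/def2-SVP, 28.1 kcal/mol at B3LYP-D3(BJ)/def2-TZVP, 29.2 kcal/mol at M06-2X/6-311+G(d,p), 36.5 kcal/mol at ωB97X-D/def2-SVP and 29.8 kcal/mol at ωB97M-V/def2-TZVP. Each shift can be read against the level that made the geometries. In electronic energy in the gas phase, the change from B3LYP-D3(BJ)/def2-SVP to B3LYP-D3(BJ)/def2-TZVP//B3LYP-D3(BJ)/def2-SVP lowers the barrier, counted from the reactant at its lowest located minimum, by 3.8 kcal/mol. Likewise, in electronic energy in the gas phase, the change from B3LYP-D3(BJ)/def2-SVP to M06-2X/6-311+G(d,p)//B3LYP-D3(BJ)/def2-SVP lowers the barrier, counted from the reactant at its lowest located minimum, by 2.7 kcal/mol. In the other direction, in electronic energy in the gas phase, the change from B3LYP-D3(BJ)/def2-SVP to ωB97X-D/def2-SVP//B3LYP-D3(BJ)/def2-SVP raises the barrier, counted from the reactant at its lowest located minimum, by 4.6 kcal/mol.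

Continuum models of a solvent come last. Going from the gas phase to a conductor-like polarizable continuum model of toluene at B3LYP-D3(BJ)/def2-SVP, in electronic energy, raises the barrier, counted from the reactant at its lowest located minimum, by 2.0 kcal/mol. With the second model of that solvent, going from the gas phase to the SMD (solvation model based on density) continuum model of toluene at B3LYP-D3(BJ)/def2-SVP, in electronic energy, raises the barrier, counted from the reactant at its lowest located minimum, by 3.0 kcal/mol. Then, for another solvent, going from the gas phase to a conductor-like polarizable continuum model of acetonitrile at B3LYP-D3(BJ)/def2-SVP, in electronic energy, raises the barrier, counted from the reactant at its lowest located minimum, by 3.7 kcal/mol. Its second model completes the set: going from the gas phase to the SMD (solvation model based on density) continuum model of acetonitrile at B3LYP-D3(BJ)/def2-SVP, in electronic energy, raises the barrier, counted from the reactant at its lowest located minimum, by 4.9 kcal/mol.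

Now to where the step leads. The path closes with a 14.1 kcal/mol reaction energy in electronic energy between the minima at the two ends of the path at ωB97M-V/def2-TZVP//B3LYP-D3(BJ)/def2-SVP in the gas phase. The geometry's own level gives a 21.5 kcal/mol reaction energy in electronic energy between the minima at the two ends of the path at B3LYP-D3(BJ)/def2-SVP in the gas phase. The separated products show a 16.1 kcal/mol reaction energy in electronic energy between the separate, relaxed molecules of the two sides at ωB97M-V/def2-TZVP//B3LYP-D3(BJ)/def2-SVP in the gas phase. The blind forecast of 6.0 kcal/mol for the reaction energy in electronic energy between the separate, relaxed molecules of the two sides at ωB97M-V/def2-TZVP//B3LYP-D3(BJ)/def2-SVP in the gas phase lies 10.1 kcal/mol under the calculated value.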